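`C[S@@:4]([CH2:7][CH3:2])=[N:1]S(=O)(=O)C(F)(F)F`

On the sulfur S4 of the reactant sit a methyl group, an ethyl group and the nitrogen N1, which carries the trifluoromethylsulfonyl group: `C[S@@:4]([CH2:7][CH3:2])=[N:1]S(=O)(=O)C(F)(F)F>>[CH2:2]=[CH2:7].C[S:4][NH:1]S(=O)(=O)C(F)(F)F`. As drawn, from left to right, this step is a syn elimination of a sulfilimine over five centres, the nitrogen taking the beta hydrogen, giving an alkene and a sulfenamide. S4 is drawn with a defined configuration and is joined to N1 by a double bond. The ethyl group is attached to S4 through its methylene carbon C7, and its terminal methyl carbon C2 bears H2 among its three hydrogens. N1 has no hydrogen in the reactant, and its other neighbour is the sulfonyl sulfur, which holds two oxygens and the trifluoromethyl group. The hydrogen H2 passes from C2 to N1: H2-C2 breaks and H2-N1 forms. C7-S4 breaks as well, which takes the two-carbon unit off the sulfur. C2-C7 rises to a double bond, and this carbon pair leaves as ethylene, `[CH2:2]=[CH2:7]`. The other product is the sulfenamide `C[S:4][NH:1]S(=O)(=O)C(F)(F)F`, in which the sulfur-nitrogen link is drawn single, S4 has the methyl group as its one carbon neighbour, and N1 carries the former H2 next to the sulfonyl group. Every structure stays as optimised in the gas phase; a solvent model changes the energy alone; barriers are heights above the reactant at its lowest located minimum; the barriers told here are electronic energies, all at B3LYP-D3(BJ)/def2-SVP. For this step a barrier of 24.7 kcal/mol in the gas phase stands beside one of 30.1 kcal/mol in a conductor-like polarizable continuum model of acetonitrile: the change of medium shifts the barrier by +5.4 kcal/mol. In the class as counted, 75 steps, the shifts centre on a median of +3.2 kcal/mol, with eight of ten inside +1.2 kcal/mol to +4.6 kcal/mol; this step belongs to those counted and lies above that span. With a further step of the class in view, the barrier in the conductor-like model of acetonitrile is estimated as the one in the gas phase plus 3.2 kcal/mol, plus or minus 2.0 kcal/mol (so far does the span reach from its median); that margin is on the change of medium alone; the margin of this class is larger than half of its median shift (2.0 kcal/mol against 3.2 kcal/mol): in eight of ten counted steps the barrier shifts the same way, by +1.2 kcal/mol at one end and +4.6 kcal/mol at the other. Carried out on this step, the rule gives 24.7 kcal/mol plus 3.2 kcal/mol, that is 27.9 kcal/mol; computed in the conductor-like model of acetonitrile, the barrier is 30.1 kcal/mol; the gap, 2.2 kcal/mol, lies outside the margin; with nothing added the gap would be 5.4 kcal/mol. With the geometries unchanged, a better level, ωB97M-V/def2-TZVP, gives this step a gas-phase barrier of 37.0 kcal/mol.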